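Which bonds change in `C[C:4](Cl)=[C:3]=O.C1C[CH:7]=[CH:6]O1>>C[C@@:4]1(Cl)[C:3](=O)[C@H:7]2CCO[C@@H:6]12`, and how high is the barrier?

Two bonds have to be made, C4-C6 and C3-C7, and no bond is cut outright. C4-C3 drops to a single bond, and C7-C6 drops to a single bond. Let us read that off the structures, one partner at a time.

The ketene `C[C:4](Cl)=[C:3]=O` holds a chain of C4, C3 and the oxygen, joined by two double bonds. C3 carries nothing else. C4 also bears a methyl group and a chlorine atom.

The partner `[CH:7]1=[CH:6]OCC1` is a five-membered ring with one oxygen atom, two methylene groups and one double bond between two carbons. Those carbons are C6 and C7. C6 is bonded to the ring oxygen, and C7 to a methylene group. Each of them carries one hydrogen.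

Now follow the labels across the arrow. C4 bonds to C6, and C3 bonds to C7. C4 ends with four single bonds: to the methyl group, the chlorine, C3 and C6. C3 holds its double bond to oxygen on both sides of the arrow and ends with single bonds to C4 and C7. C6 ends bonded to C4, C7, the ring oxygen and its hydrogen.

The product `C[C@@:4]1(Cl)[C:3](=O)[C@H:7]2CCO[C@H:6]21` holds a four-membered ring carrying a ketone, fused to the five-membered ring, and the drawing fixes the stereochemistry at three carbons. The bond that the two rings share is C7-C6. C4-C6 and C3-C7 form in the same step.

What does it cost to reach the saddle point of this step?

Energies are electronic, at B3LYP-D3(BJ)/def2-SVP; the barrier is counted from the complex of the two partners; each number in a solvent rests on single points at the gas-phase geometries and is set against the gas phase; 0.5 kcal/mol or less counts as about the same. The calculation gives this step a barrier of 6.1 kcal/mol in the gas phase. For acetonitrile, the conductor-like model lowers the barrier by 2.5 kcal/mol; SMD lowers it by 2.4 kcal/mol. For toluene, the conductor-like model lowers the barrier by 1.3 kcal/mol; SMD lowers it by 1.2 kcal/mol. Of the two solvents in the conductor-like model, acetonitrile gives the lower barrier, by 1.2 kcal/mol. By charge is meant the IAO charge. The labelled atoms are the carbonyl carbon C3 and the chlorine-bearing carbon C4 of the ketene, and the ring carbons C6 and C7 of the double bond in its partner; C4-C6 and C3-C7 form at them, and C4-C3 and C7-C6 drop to single bonds. The labelled atoms bear about as much charge, whatever its sign, at the transition state as at the reactant end of the path. Of every 100 steps computed alike whose labelled atoms bear about as much charge, signs aside, at the transition state, acetonitrile in the conductor-like model lowers the barrier in 51, leaves it about the same in 33 and raises it in 16: this step is one of the 51 with the lower barrier; in SMD acetonitrile lowers this step's barrier.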